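In `C[CH2:1][OH:5].Clc1ccc([C:9](C2CC2)=[O:3])cc1>>C[CH:1]=[O:5].Clc1ccc([C@@H:9](C2CC2)[OH:3])cc1`, two bonds form, H1-C9 and H5-O3, and two break, H1-C1 and O5-H5. As drawn, from left to right, this step is an uncatalysed transfer of two hydrogens from an alcohol to a carbonyl group.

The structures show what each partner brings. The alcohol `C[CH2:1][OH:5]` carries H1 on C1 and H5 on O5, and C1 also bears a methyl group. The partner `[O:3]=[C:9](c1ccc(Cl)cc1)C1CC1` has its carbonyl group at C9 and O3, and C9 bears a three-membered carbon ring and a benzene ring with chlorine at the opposite ring position. H1 passes from carbon to carbon, C1 to C9, and H5 passes from oxygen to oxygen, O5 to O3. C1-O5 rises to a double bond and C9-O3 drops to a single bond. The drawn products are `C[CH:1]=[O:5]` and `[OH:3][C@@H:9](c1ccc(Cl)cc1)C1CC1`, and in the second of these C9 carries the former H1, O3 and both rings.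

How high is the saddle point between these two pairs of molecules, and how far does that number differ from one level to another? The saddle point and the minima on both sides were optimised at B3LYP-D3(BJ)/def2-SVP, and every other level named here is a single point on those geometries. For what follows, unless something else is named, an energy here is an electronic energy at B3LYP-D3(BJ)/def2-SVP in the gas phase and a barrier is counted from the separated molecules.

Take the levels one after another, beginning with the one that differs from the geometry's own level by the dispersion term alone. At B3LYP-D3(BJ)/def2-SVP, in electronic energy, the D3(BJ) dispersion term lowers the barrier, counted from the separated molecules, by 7.1 kcal/mol. The next level has another functional and another basis set. Set against B3LYP-D3(BJ)/def2-SVP, ωB97X-D/def2-TZVP//B3LYP-D3(BJ)/def2-SVP raises the barrier, counted from the separated molecules, by 7.5 kcal/mol; both barriers are in electronic energy in the gas phase.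

What, then, are the barriers themselves, in the same order of levels? Level after level on the same structures (the saddle point and the minima on both sides, from B3LYP-D3(BJ)/def2-SVP), the barrier in electronic energy above the separated molecules in the gas phase reads 22.1 kcal/mol at B3LYP-D3(BJ)/def2-SVP, 29.2 kcal/mol at B3LYP/def2-SVP and 29.6 kcal/mol at ωB97X-D/def2-TZVP.

There remain the two sides of the drawn equation, taken in the same order. For the geometry's own level, the calculation arrives at a reaction energy of 8.0 kcal/mol between the separate, relaxed molecules of the two sides, in electronic energy at B3LYP-D3(BJ)/def2-SVP in the gas phase. The next single point gives a reaction energy of 9.0 kcal/mol between the separate, relaxed molecules of the two sides, in electronic energy at B3LYP/def2-SVP//B3LYP-D3(BJ)/def2-SVP in the gas phase. The remaining one gives a reaction energy of 7.0 kcal/mol between the separate, relaxed molecules of the two sides, in electronic energy at ωB97X-D/def2-TZVP//B3LYP-D3(BJ)/def2-SVP in the gas phase.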